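Structures first: `C(c1sc(Cl)cc1)(=O)/[CH:4]=[CH:5]/c1c(O)cccc1.[CH:3]1[CH:1]=[CH:8]C[CH:9]=1.c1c(cc(cc1C(F)(F)F)C(F)(F)F)NC(Nc1cc(cc(C(F)(F)F)c1)C(F)(F)F)=S>>c1c(Cl)sc(c1)C(=O)[C@@H:4]1[C@@H:8]2C[C@H:9]([C@H:5]1c1ccccc1O)[CH:3]=[CH:1]2.S=C(Nc1cc(cc(c1)C(F)(F)F)C(F)(F)F)Nc1cc(cc(c1)C(F)(F)F)C(F)(F)F`. First thought: the forecaster reasoned that the cyclopentadiene would add across the carbon-carbon double bond of the substrate. As drawn, the step is a Diels-Alder reaction of an unsaturated carbonyl compound with a thiourea beside it. I read the drawing and commit to it. C5-C9 and C4-C8 form. C4-C5, C9-C3 and C1-C8 each drop to a single bond, and C3-C1 turns into a double bond.

Now the forecaster's case for the height. The forecaster reasoned that the diaryl thiourea would stay unchanged, bind the carbonyl oxygen and lower the acceptor orbital of the substrate. It judged that the substrate would be only a moderate partner. It mistakenly held that the conjugation of the carbonyl with the chlorothiophene ring should be lost on reaction, when it is the alkene's conjugation that is lost, and it added that the ring on C5 should get in the way. It expected a barrier above that of a simple vinyl ketone. The forecaster argued that the cyclopentadiene would be very reactive and that thiourea binding would recover part of the cost. The forecaster concluded with a single value for the barrier.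

Then the geometry. The forecaster reasoned that C5 would carry the largest acceptor coefficient. It expected C9 to attack there first, so C5-C9 should be clearly more advanced. It expected C4-C8 to remain long. The forecaster argued that the ring on C5 would moderate this a little and that binding at the carbonyl would enhance it.

Time for the numbers. The origin of both geometries and energies is OrbMol v2, a neural network potential. The potential aims to copy ωB97M-V/def2-TZVPD. Energies and geometries both carry a correction from a small network trained on like steps at the potential's target DFT level. Counting starts at the starting minimum, in gas-phase electronic energy; at the reactant end the molecules lie together as a single complex.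

I take the height. The computation returns a barrier that comes to 15.5 kcal/mol. The blind forecast of 16.0 kcal/mol for the barrier ended up 0.5 kcal/mol too high. I note the energy of the whole step too: an energy of reaction of -22.9 kcal/mol, between the two end minima, the products staying together as one complex. The start is one located arrangement of the partners, in one conformer, which need not be the lowest.

Now the saddle point itself. GFN2-xTB yielded the bond orders, of Wiberg's kind. The alkene bond of the substrate has a C4-C5 bond order of 1.38 at the saddle. In the cyclopentadiene ring I find a C9-C3 bond order of 1.41, a C3-C1 bond order of 1.38 and a C1-C8 bond order of 1.53. The bonds that form show a C5-C9 bond order of 0.39 and a C4-C8 bond order of 0.19.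

I need the reference for the lengths. The product picture has C5-C9 measuring 1.57 Å at the path's end and a C4-C8 distance of 1.58 Å at the product end.

Back to the saddle point, one bond at a time. Its geometry has a C5-C9 distance of 2.05 Å at the saddle point. The forecast of 2.10 Å for C5-C9 came out 0.05 Å too long. I turn to the other bond. The optimised structure shows C4-C8 at 2.44 Å in the transition state. The guess of 2.50 Å for C4-C8 lay 0.06 Å too long. A hydrogen bond that is not drawn joins a hydrogen on nitrogen of the diaryl thiourea to a carbonyl oxygen at all three points. The carbonyl group on the alkene lies away from the diene (exo), and the other approach is not told here.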